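`O=C1CC[N+:8](=[CH2:1])[N-:6]1.C/[CH:2]=[CH:3]/C`

Bonds to make: C1-C2 and N6-C3, in `O=C1CC[N+:8](=[CH2:1])[N-:6]1.C/[CH:2]=[CH:3]/C>>C[C@H:2]1[CH2:1][N:8]2CCC(=O)[N:6]2[C@@H:3]1C`. No bond is drawn as breaking outright. C1-N8 drops to a single bond, and C2-C3 drops to a single bond.

As drawn, from left to right, this step is a 1,3-dipolar cycloaddition of an azomethine imine to an alkene.

The first partner, `[CH2:1]=[N+:8]1CCC(=O)[N-:6]1`, is a five-membered ring holding a carbonyl group and two nitrogens side by side. N8 carries the plus charge and the double bond out to the methylene end C1. N6 carries the minus charge and is bonded to the carbonyl carbon. The second partner, `C/[CH:2]=[CH:3]/C`, is an alkene drawn trans, with C2 and C3 as its double-bonded carbons and one methyl group on each. Pairing by the labels, C1 goes onto C2 and N6 goes onto C3, so a new ring closes through C1, C2, C3, N6 and N8.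

In `C[C@@H:3]1[C@@H:2](C)[CH2:1][N:8]2CCC(=O)[N:6]12` the formal charges are gone. That molecule has two five-membered rings sharing the nitrogen-nitrogen bond. The carbonyl group stays where it was, on the old ring, and the two methyl groups stay on their carbons. In the product C1 is a ring methylene bonded to N8 and C2, and C3 sits between C2 and N6. Each nitrogen ends up with three bonds to heavy atoms: N8 to C1, to N6 and to a ring carbon of the old ring; N6 to N8, to C3 and to the carbonyl carbon.

Two conventions for these notes. The bond orders are of Wiberg's kind, in the IAO basis. The setting, unless another is named: electronic energy, B3LYP-D3(BJ)/def2-SVP, the gas phase, with a barrier measured from the complex of the two partners.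

The path has a single stage. Look at C1-C2 and N6-C3. The point at 2% of the stretch of the path in which the bonds change has an electronic energy at B3LYP-D3(BJ)/def2-SVP in the gas phase of 6.2 kcal/mol above the complex of the two partners, with 2.72 Å for C1-C2 (bond order 0.06), 2.71 Å for N6-C3 (0.05).

Where does the transition state lie? The transition state comes at 41% of the stretch of the path in which the bonds change. How high is it? The calculation gives a barrier of 14.8 kcal/mol above the complex of the two partners, in electronic energy at B3LYP-D3(BJ)/def2-SVP in the gas phase. Beside it stands a barrier of 18.4 kcal/mol above the complex of the two partners, in electronic energy at ωB97M-V/def2-TZVP//B3LYP-D3(BJ)/def2-SVP in the gas phase. Is the transition state early or late? Early or late is judged here by the bond orders: on average the two forming bonds have come 35% of their way at the transition state (early under 40%, late over 60%), which makes it early; the place on the way, in per cent of the stretch, is a second measure.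

Now C1-C2 and N6-C3 again. The point at 77% of the stretch of the path in which the bonds change has an electronic energy at B3LYP-D3(BJ)/def2-SVP in the gas phase of 4.0 kcal/mol below the complex of the two partners, with 1.62 Å for C1-C2 (bond order 0.91), 1.96 Å for N6-C3 (0.66). The path goes on beyond the point at 77% of that stretch: the energy there is still 31.2 kcal/mol above the minimum at the product end of the path. Overall the step has a -35.2 kcal/mol reaction energy between the minima at the two ends of the path, in electronic energy at B3LYP-D3(BJ)/def2-SVP in the gas phase.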